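I read the groups off the drawing: `C/[CH:6]=[N:7]/N.[H]/N=[C:8](/C)[OH:1]>>[H]/N=[C:8](/C)[N:7](N)[CH:6](C)[OH:1]`. C6 bears a methyl group and one hydrogen. It is double-bonded to N7. N7 bears an amino group. C8 bears a methyl group, the hydroxyl oxygen O1 and a double bond to an imine nitrogen.

The right side tells me what must change. C8-N7 forms. O1-C6 forms. C8-O1 breaks. C6-N7 drops to a single bond. O1 keeps its hydrogen. The imine nitrogen stays on C8. I commit to that bookkeeping: the oxygen moves from C8 to C6, and N7 ends up on C8. C6, N7, C8 and O1 are the reacting atoms, and at the transition state they form a ring of four atoms.

What would one expect from these structures alone? The forecaster reasoned that the lone pair on N7 would attack C8. It argued that N7 would turn positive as that bond began. It expected C6 to become iminium-like and so a good acceptor for O1. The forecaster concluded that C8-N7 would change before O1-C6. It expected the oxygen transfer to come in a second phase, with the path running in two stages. The forecaster judged that the transition state would lie around the middle of the path. It reasoned that oxygen moving between two carbons with no proton relay should make the barrier high, but that direct capture of the oxygen at C6 should keep it from being extreme.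

Now I turn to the calculation, where unless something else is named, an energy here is an electronic energy at B3LYP-D3(BJ)/def2-SVP in the gas phase, and a barrier is counted from the complex of the two partners. For the changing bonds, by bond order is meant the Wiberg bond order in the IAO basis.

I look at the three bonds C8-N7, O1-C6 and C8-O1. At 2% of the stretch of the path in which the bonds change the electronic energy at B3LYP-D3(BJ)/def2-SVP in the gas phase is 26.5 kcal/mol above the complex of the two partners, with C8-N7 at 2.40 Å (bond order 0.04), O1-C6 at 2.35 Å (0.02), C8-O1 at 1.41 Å (0.96).

Where does the transition state lie? The transition state comes at 50% of the stretch of the path in which the bonds change. The blind forecast that the transition state would be central holds: judged by how far the bond changes have come, the transition state is central.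

How high is the climb? The climb comes out as a barrier of 69.7 kcal/mol in electronic energy above the complex of the two partners at B3LYP-D3(BJ)/def2-SVP in the gas phase. Beside it stands a barrier of 69.0 kcal/mol in electronic energy above the complex of the two partners at ωB97M-V/def2-TZVP//B3LYP-D3(BJ)/def2-SVP in the gas phase. The blind forecast of 38.0 kcal/mol for the barrier in electronic energy above the complex of the two partners at B3LYP-D3(BJ)/def2-SVP in the gas phase lies 31.7 kcal/mol under the calculated value.

Do the bonds change together or one after the other? O1-C6 and C8-N7 are about equally far along at the transition state. Bond by bond, C8-N7 is half changed at 56% of the stretch of the path in which the bonds change; O1-C6 is half changed at 52% of that stretch; and C8-O1 is half changed at 48% of that stretch. On the sequence of the two new bonds, the blind forecast that C8-N7 would change before O1-C6 along the path stays open: the calculation does not settle it. The shape of the path: the forecast that the path would run in two stages does not hold: the path has a single stage.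

I look again at C8-N7, O1-C6 and C8-O1. At 98% of the stretch of the path in which the bonds change the electronic energy at B3LYP-D3(BJ)/def2-SVP in the gas phase is 18.6 kcal/mol above the complex of the two partners, with C8-N7 at 1.50 Å (bond order 0.96), O1-C6 at 1.43 Å (0.94), C8-O1 at 2.23 Å (0.04). At 98% of that stretch the path is not yet at its end: the energy there lies 17.2 kcal/mol above the minimum at the product end of the path. The calculation gives a reaction energy of 1.4 kcal/mol in electronic energy between the minima at the two ends of the path at B3LYP-D3(BJ)/def2-SVP in the gas phase.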